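`[Pd+:4]([c:5]1nc2ccc(OC)cc2cc1/C=C/c1ccc(cc1)C(F)(F)F)(<-[OH:3][B-:6](O)(O)[c:2]1cccs1)<-[P:1](C(C)(C)C)(C)C(C)(C)C`

A: The quinolinyl group sits on Pd4 through C5, and the thienyl group sits on B6 through C2. A vinyl arm on the quinoline ends in a trifluoromethylphenyl ring, and a methoxy group sits on its far ring.

B: The step runs `[Pd+:4]([c:5]1nc2ccc(OC)cc2cc1/C=C/c1ccc(cc1)C(F)(F)F)(<-[OH:3][B-:6](O)(O)[c:2]1cccs1)<-[P:1](C(C)(C)C)(C)C(C)(C)C>>[Pd:4]([c:5]1nc2c(cc(OC)cc2)cc1/C=C/c1ccc(C(F)(F)F)cc1)(<-[OH:3][B:6](O)O)(<-[P:1](C(C)(C)C)(C(C)(C)C)C)[c:2]1sccc1`. What happens here is a transmetalation from boron to palladium.

A: What else is on the metal and on the boron?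

B: Pd4 carries di-tert-butylmethylphosphine through P1. O3 links Pd4 to B6, and B6 carries hydroxy groups besides. The drawing leaves it out, but C2 bridges B6 and Pd4 from the start.

A: What produced the figures?

B: The source of structures and energies is a neural network potential, OrbMol v2.

A: The forecaster saw the drawing alone and judged the cationic palladium centre ready, with the thienyl carbon already leaning on the metal opposite the phosphorus, so that little reorganisation was needed. The electron-rich ring and the activated borate led the forecaster to picture a stretched carbon-boron bond and a low barrier. The cost, the forecaster reasoned, lay in loosening that bond while boron went from tetrahedral to trigonal, and in placing the carbon opposite the strongly donating phosphine, though the pi system of the ring eased the passage. The saddle was pictured as a closed ring of Pd4, O3, B6 and C2, slightly early to middle, with the forming bond already near bonding and the breaking bond well stretched. The end was judged clearly downhill: a strong metal-carbon bond formed, the charge separation vanished and the boric acid gained oxygen-to-boron donation, set against a weak hold through O3 opposite C5 and the lost borate oxygen donation.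

B: Gas-phase electronic energy is meant, counted from the starting minimum. The calculation found a saddle point 11.6 kcal/mol above the start. The barrier comes from a single initial conformer. The guess of 10.0 kcal/mol for the barrier proved 1.6 kcal/mol too low. The second minimum sits 6.0 kcal/mol below the first. That leaves a return barrier of 17.6 kcal/mol. The forecast of -15.0 kcal/mol for end minus start turned out 9.0 kcal/mol too low.

A: And behind those figures?

B: The potential imitates ωB97M-V in def2-TZVPD.

A: Which bonds move along the way?

B: Pd4-C2 forms and C2-B6 breaks. Pd4-C2 runs from 2.37 Å at the outset to 2.13 Å at the top and to 2.06 Å at the finish. On the forming bond at the transition state the forecaster gave 2.17 Å, which is 0.04 Å too long. At the outset C2-B6 is 1.65 Å, at the top 2.04 Å. On the breaking bond at the saddle point the forecaster said 1.90 Å, which is 0.14 Å too short. At the top B6-O3 measures 1.47 Å; it is 1.54 Å at the outset and 1.40 Å at the finish. The sum of the three oxygen-boron-oxygen angles at B6 reads 345° at the top, against 330° at the outset and 360° at the finish. Pd4-O3 is 2.15 Å at the outset and 2.19 Å at the top.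

A: And the arrangement round the metal?

B: Around Pd4, C2 faces P1 and O3 faces C5 at the top. At the outset the angle C5-Pd4-C2 is 104°, at the top 91°, at the finish 86°. The angle P1-Pd4-C2 moves from 176° at the top to 175° at the finish. No further arrangement of the groups round palladium was computed.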